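I start with the drawing: `CC[N:7]=[N+:4]=[N-:3].CS(=O)(=O)[C:2]#[N:8]>>CC[n:7]1[n:4][n:3][n:8][c:2]1S(C)(=O)=O`. N7 carries the ethyl group. N4 stands in the middle of the azide chain with the positive formal charge, and N3 at its end has the negative one. C2 carries the methanesulfonyl group, and a triple bond joins C2 to N8. Two bonds form: N7-C2 and N3-N8. The product has a ring of five atoms, with the ethyl group and the sulfonyl group on neighbouring ring atoms.

As drawn, from left to right, this step is a 1,3-dipolar cycloaddition of an organic azide to a cyano group.

I have three questions. How high is the saddle point between these two ends? What becomes of that height as I go from one kind of energy to the next? Where does the step lead?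

I fix my convention now. What follows is electronic energy at ωB97M-V/def2-TZVP on geometries from B3LYP-D3(BJ)/def2-SVP in the gas phase, with each barrier counted from the separated molecules, wherever nothing else is named.

I begin with the bare number. The calculation finds a barrier that comes to 13.0 kcal/mol above the separated molecules, in electronic energy at ωB97M-V/def2-TZVP//B3LYP-D3(BJ)/def2-SVP in the gas phase.

Next comes zero-point energy. With it, I have a barrier that comes to 14.2 kcal/mol above the separated molecules, in electronic energy with zero-point energy at ωB97M-V/def2-TZVP//B3LYP-D3(BJ)/def2-SVP in the gas phase. As a shift, at B3LYP-D3(BJ)/def2-SVP in the gas phase, electronic energy with zero-point energy in place of electronic energy raises the barrier, counted from the separated molecules, by 1.2 kcal/mol.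

I move on to enthalpy. Here I get a barrier that comes to 13.6 kcal/mol above the separated molecules, in enthalpy at ωB97M-V/def2-TZVP//B3LYP-D3(BJ)/def2-SVP in the gas phase. As a shift, at B3LYP-D3(BJ)/def2-SVP in the gas phase, enthalpy in place of electronic energy moves the barrier, counted from the separated molecules, by 0.6 kcal/mol: the two values count as about the same.

Now free energy, with every vibration harmonic. The saddle point stands at a barrier that comes to 27.2 kcal/mol above the separated molecules, in free energy (harmonic, 1 atm) at ωB97M-V/def2-TZVP//B3LYP-D3(BJ)/def2-SVP in the gas phase. As a shift, at B3LYP-D3(BJ)/def2-SVP in the gas phase, free energy (harmonic, 1 atm) in place of electronic energy raises the barrier, counted from the separated molecules, by 14.2 kcal/mol.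

I change the treatment of the soft vibrations next. The treatment of low modes after Grimme gives each vibration an entropy between that of a harmonic oscillator and that of a free rotor, closer to the rotor the softer the vibration, and it keeps zero-point energy and enthalpy harmonic. With this treatment, I arrive at a barrier that comes to 27.7 kcal/mol above the separated molecules, in free energy (low modes after Grimme, 1 atm) at ωB97M-V/def2-TZVP//B3LYP-D3(BJ)/def2-SVP in the gas phase.

The standard state is my final change. The harmonic treatment now gives a barrier that comes to 25.3 kcal/mol above the separated molecules, in free energy (harmonic, 1 M) at ωB97M-V/def2-TZVP//B3LYP-D3(BJ)/def2-SVP in the gas phase. The treatment after Grimme gives a barrier that comes to 25.8 kcal/mol above the separated molecules, in free energy (low modes after Grimme, 1 M) at ωB97M-V/def2-TZVP//B3LYP-D3(BJ)/def2-SVP in the gas phase.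

That leaves the third question, the ring at the end of the path. I note a reaction energy of -35.9 kcal/mol between the minima at the two ends of the path, in electronic energy at B3LYP-D3(BJ)/def2-SVP in the gas phase. I also note a reaction energy of -38.6 kcal/mol between the minima at the two ends of the path, in electronic energy at ωB97M-V/def2-TZVP//B3LYP-D3(BJ)/def2-SVP in the gas phase.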